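Look at this reaction, and start with the groups on its reacting atoms: `O=S(=O)(c1ccccc1)[CH:4]=[N+:7]=[N-:9].c1coc([C:6]#[CH:1])n1>>O=S(=O)(c1ccccc1)[C@@H:4]1[N:7]=[N:9][C:6](c2ncco2)=[CH:1]1`. As drawn, from left to right, this step is a 1,3-dipolar cycloaddition of a diazo compound to an alkyne.

What sits on the diazo side? C4 carries one hydrogen and a phenylsulfonyl group, joined through sulfur, and it is drawn with a double bond to N7. N7 bears a formal positive charge, and N9, at the end of the chain, bears a formal negative charge. You therefore have a chain of three atoms, C4, N7 and N9, and the sulfonyl group stands on its carbon end.

And the other molecule? There a triple bond joins C1 and C6. C1 is the end of the alkyne and carries one hydrogen. C6 carries an oxazole ring, attached through the ring carbon that stands between the ring oxygen and the ring nitrogen.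

Which atoms meet? Read the labels across the arrow: C4 meets C1, and N9 meets C6. The carbon with the sulfonyl group binds the hydrogen-bearing end of the alkyne, and the terminal nitrogen binds the carbon with the oxazole ring. Two bonds form: C4-C1 and N9-C6. C4-N7 drops to a single bond, and C1-C6 drops to a double bond.

What is new in the product? It has a new five-membered ring, in which N7 and N9 stand between C4 and C6, and the formal charges are gone. C4 is now a saturated ring carbon with its hydrogen and the sulfonyl group, C1 keeps its hydrogen, and C6 keeps the oxazole ring.

Electronic energies in the gas phase, barriers from the separated molecules; both levels on geometries from B3LYP-D3(BJ)/def2-SVP. -10.8 kcal/mol: by so much this step's barrier moves from B3LYP/def2-SVP, 19.1 kcal/mol, to B3LYP-D3(BJ)/def2-SVP, 8.3 kcal/mol. Over 226 steps of the class, computed alike, that change has a median of -7.9 kcal/mol; its middle eight tenths run from -9.7 kcal/mol to -6.2 kcal/mol: this step lies under the lower end of that span. Add the class's median to a barrier at B3LYP/def2-SVP: in eight of ten or more of these steps the sum lay within 1.8 kcal/mol of the barrier at B3LYP-D3(BJ)/def2-SVP; on a next step of the class allow for as much. For this step the sum did not come within the allowance: 11.2 kcal/mol, 2.9 kcal/mol from its barrier at B3LYP-D3(BJ)/def2-SVP.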